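`C1CC1[NH2+:1][BH3-:2].COC(OC)[CH:3]=[O:4]`

Student: What changes in this hydrogen transfer when the group on C3 is 3,5-difluorophenyl in place of dimethoxymethyl?

Tutor: Begin with the drawing, `C1CC1[NH2+:1][BH3-:2].COC(OC)[CH:3]=[O:4]>>C1CC1[NH:1][BH2:2].COC(OC)[CH2:3][OH:4]`. In the partner `[BH3-:2][NH2+:1]C1CC1`, N1 carries a cyclopropyl ring and H1, with a formal plus charge, and B2 carries H2, with a formal minus charge. In the aldehyde `COC([CH:3]=[O:4])OC`, C3 is the carbonyl carbon, double-bonded to O4 and bound to a carbon with two methoxy groups. The other member keeps that partner and uses the aldehyde `[O:4]=[CH:3]c1cc(F)cc(F)c1`, where C3 is bound directly to a ring carbon of the 3,5-difluorophenyl group. H2-C3 and H1-O4 form, while B2-H2 and H1-N1 break. The varied group therefore sits on C3, an atom that gains a bond, and next to O4 across the carbonyl. Two questions are open. What does the swap do to the barrier? And which of the four bonds respond at the transition state?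

Take the energy question now. What follows is electronic energy at ωB97M-V/def2-TZVP on geometries from B3LYP-D3(BJ)/def2-SVP in the gas phase, with each barrier counted from the separated molecules, wherever nothing else is named. On the barrier itself, going from the dimethoxymethyl member to the 3,5-difluorophenyl member raises the barrier in electronic energy above the separated molecules at ωB97M-V/def2-TZVP//B3LYP-D3(BJ)/def2-SVP in the gas phase by 4.3 kcal/mol, from 0.2 kcal/mol to 4.5 kcal/mol.

Now the saddle points, starting at the atom that carries the group: H2-C3 and its partner B2-H2, then the two bonds to H1. The optimised dimethoxymethyl structure has 1.43 Å for H1-O4 and 1.41 Å for H2-C3 and 1.11 Å for H1-N1 and 1.36 Å for B2-H2 at the transition state of the dimethoxymethyl member. The optimised 3,5-difluorophenyl structure has 1.38 Å for H1-O4 and 1.39 Å for H2-C3 and 1.14 Å for H1-N1 and 1.38 Å for B2-H2 at the transition state of the 3,5-difluorophenyl member. One convention comes in here: the bond orders are of Wiberg's kind, in the IAO basis, at B3LYP-D3(BJ)/def2-SVP. Set side by side, the two members are about the same in the H2-C3 distance, the H1-N1 distance, the B2-H2 distance, the mean share of their change in bond order that the four forming and breaking bonds have made and the synchronicity, all at the transition state. One bond remains, H1-O4, which joins O4 to the hydrogen from N1. H1-O4 at the transition state of the dimethoxymethyl member, 1.43 Å, is longer than that bond at the transition state of the 3,5-difluorophenyl member, 1.38 Å.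

Inside each structure, how do the four bonds stand against one another? The transition state is early in both members. Take the dimethoxymethyl structure, with the C3 end beside the O4 end: at the transition state of the dimethoxymethyl member, H2-C3 is further along than H1-O4. For the hydrogen passing between N1 and O4, H1-O4 and H1-N1 are about equally far along at the transition state of the dimethoxymethyl member. For the hydrogen passing between B2 and C3, at the transition state of the dimethoxymethyl member, B2-H2 and H2-C3 are about equally far along. Now the 3,5-difluorophenyl structure, with the same pairs of bonds: at the transition state of the 3,5-difluorophenyl member, H1-O4 is less advanced than H2-C3. For H1, at the transition state of the 3,5-difluorophenyl member, H1-O4 and H1-N1 are about equally far along. For H2, B2-H2 and H2-C3 are about equally far along at the transition state of the 3,5-difluorophenyl member.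

Where does the step end? The drawing gives `BNC1CC1` beside the alcohols `COC([CH2:3][OH:4])OC` and `[OH:4][CH2:3]c1cc(F)cc(F)c1`, and C3-O4 drops to a single bond. For the whole step, the reaction energy in electronic energy between the separate, relaxed molecules of the two sides at ωB97M-V/def2-TZVP//B3LYP-D3(BJ)/def2-SVP in the gas phase for the 3,5-difluorophenyl member, -21.1 kcal/mol, is higher than that for the dimethoxymethyl member, -28.0 kcal/mol. A second pair of barrier figures closes the comparison: the barrier in electronic energy above the separated molecules at B3LYP-D3(BJ)/def2-SVP in the gas phase for the 3,5-difluorophenyl member, -1.0 kcal/mol, is higher than that for the dimethoxymethyl member, -7.9 kcal/mol.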